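`COC(=O)[c:8]1[n:7][n:1][n:6](-c2ccc([N+](=O)[O-])cc2)[n:4]1`

The five-membered ring of the reactant holds C8 and the four nitrogen atoms N7, N1, N6 and N4. C8 is bonded to N7 and N4 and carries the methyl ester group. N6 is bonded to N1 and N4 and carries the para-nitrophenyl group. The reaction as drawn is `COC(=O)[c:8]1[n:7][n:1][n:6](-c2ccc([N+](=O)[O-])cc2)[n:4]1>>COC(=O)[C:8]#[N+:4][N-:6]c1ccc([N+](=O)[O-])cc1.[N:7]#[N:1]`. As drawn, from left to right, this step is a loss of dinitrogen from a 2,5-disubstituted tetrazole to a nitrile imine. Two bonds break, C8-N7 and N6-N1. N7 and N1 leave as dinitrogen, while C8, N4 and N6 remain joined as an open chain.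

The forecaster reasoned that the barrier would have to pay for the lost stabilisation of the aromatic ring and for stretching two bonds at once. It reasoned that the ester and the nitrophenyl group would weaken the ring slightly and should trim the barrier a little. The forecaster expected the nitrile imine to be a high-energy dipole, and it thought that both groups would delocalize that dipole somewhat. The forecaster expected a moderately uphill fragmentation on electronic energy, since breaking the ring would cost more than the new triple bond would recover.

To put energies on the step, the level is ωB97M-V/def2-TZVP//B3LYP-D3(BJ)/def2-SVP in the gas phase and the energies are given in electronic energy, unless something else is named; a barrier is counted from the reactant at its lowest located minimum. The calculation finds a barrier of 42.2 kcal/mol in electronic energy above the reactant at its lowest located minimum at ωB97M-V/def2-TZVP//B3LYP-D3(BJ)/def2-SVP in the gas phase for this step. The blind forecast of 37.0 kcal/mol for the barrier in electronic energy above the reactant at its lowest located minimum at ωB97M-V/def2-TZVP//B3LYP-D3(BJ)/def2-SVP in the gas phase lies 5.2 kcal/mol under the calculated value.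

That value is a bare electronic energy, and the other kinds of energy start from it. Zero-point energy is the vibrational energy that a molecule keeps even in its lowest vibrational state. Including this term gives a barrier of 38.4 kcal/mol in electronic energy with zero-point energy above the reactant at its lowest located minimum at ωB97M-V/def2-TZVP//B3LYP-D3(BJ)/def2-SVP in the gas phase. The next kind brings a barrier of 39.3 kcal/mol in enthalpy above the reactant at its lowest located minimum at ωB97M-V/def2-TZVP//B3LYP-D3(BJ)/def2-SVP in the gas phase. Free energy comes next, with a barrier of 37.0 kcal/mol in free energy (harmonic, 1 atm) above the reactant at its lowest located minimum at ωB97M-V/def2-TZVP//B3LYP-D3(BJ)/def2-SVP in the gas phase. Going from electronic energy to free energy (harmonic, 1 atm) at B3LYP-D3(BJ)/def2-SVP in the gas phase lowers the barrier, counted from the reactant at its lowest located minimum, by 5.2 kcal/mol. The treatment of the low modes yields a barrier of 37.4 kcal/mol in free energy (low modes after Grimme, 1 atm) above the reactant at its lowest located minimum at ωB97M-V/def2-TZVP//B3LYP-D3(BJ)/def2-SVP in the gas phase. A change of standard state gives a barrier of 37.0 kcal/mol in free energy (harmonic, 1 M) above the reactant at its lowest located minimum at ωB97M-V/def2-TZVP//B3LYP-D3(BJ)/def2-SVP in the gas phase. The same change applied to the treated low modes gives a barrier of 37.4 kcal/mol in free energy (low modes after Grimme, 1 M) above the reactant at its lowest located minimum at ωB97M-V/def2-TZVP//B3LYP-D3(BJ)/def2-SVP in the gas phase.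

The geometries can stay fixed while the energy is taken from other methods. The barrier in electronic energy above the reactant at its lowest located minimum in the gas phase, always with the saddle point and the minima on both sides as optimised at B3LYP-D3(BJ)/def2-SVP, comes to 33.1 kcal/mol at B3LYP-D3(BJ)/def2-SVP, 33.6 kcal/mol at B3LYP-D3(BJ)/6-31G(d), 39.9 kcal/mol at PBE0-D3(BJ)/def2-TZVP and 42.2 kcal/mol at ωB97M-V/def2-TZVP. Set against the level of the geometries, in electronic energy in the gas phase, the change from B3LYP-D3(BJ)/def2-SVP to B3LYP-D3(BJ)/6-31G(d)//B3LYP-D3(BJ)/def2-SVP moves the barrier, counted from the reactant at its lowest located minimum, by 0.5 kcal/mol, which counts as about the same. For the second of these comparisons, in electronic energy in the gas phase, the change from B3LYP-D3(BJ)/def2-SVP to PBE0-D3(BJ)/def2-TZVP//B3LYP-D3(BJ)/def2-SVP raises the barrier, counted from the reactant at its lowest located minimum, by 6.8 kcal/mol.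

Beyond the saddle point stand the nitrile imine and dinitrogen. The path ends with a reaction energy in electronic energy between the minima at the two ends of the path at ωB97M-V/def2-TZVP//B3LYP-D3(BJ)/def2-SVP in the gas phase that comes to 15.6 kcal/mol. The geometry's own method has a reaction energy in electronic energy between the minima at the two ends of the path at B3LYP-D3(BJ)/def2-SVP in the gas phase that comes to 12.5 kcal/mol. The separated products show a reaction energy in electronic energy between the separate, relaxed molecules of the two sides at ωB97M-V/def2-TZVP//B3LYP-D3(BJ)/def2-SVP in the gas phase that comes to 17.9 kcal/mol. The blind forecast of 12.0 kcal/mol for the reaction energy in electronic energy between the separate, relaxed molecules of the two sides at ωB97M-V/def2-TZVP//B3LYP-D3(BJ)/def2-SVP in the gas phase lies 5.9 kcal/mol under the calculated value.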